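We begin with what sits around the reacting atoms in the drawing: `O1C([C@]2(C[C@H](C(C)=CC2)[C@@H]1c1c(cc(O)cc1)F)[OH:4])(C)C.CN(C)c1cc[n+:3](cc1)[C:2](C)=O.[O-:8]C(C)=O>>CC1(C)O[C@H]([C@@H]2C[C@]1(CC=C2C)[O:4][C:2](C)=O)c1ccc(cc1F)O.[OH:8]C(C)=O.CN(C)c1cc[n:3]cc1`. O4 carries H4 and sits on a ring carbon bonded to three other carbons. One of those carbons bears two methyl groups and the ring oxygen. C2 carries a methyl group and a carbonyl oxygen, and its third neighbour is N3. N3 is the positively charged ring nitrogen, and a dimethylamino group stands at the ring position across from it. O8 belongs to the acetate, which carries the negative charge. On the board, O4-C2 forms and H4-O8 forms, while C2-N3 breaks and O4-H4 breaks. In kind, the step is an acyl transfer from an acyl pyridinium ion to an alcohol, with a carboxylate taking the proton.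

The forecaster was shown the structures, the changing bonds, the method and the questions, and no number. The forecaster pictured a tight ion pair in the gas phase with acetate held near the pyridinium ring. It reasoned that part of this electrostatic hold would be lost at the transition state. The forecaster concluded that the barrier should not vanish. The forecaster thought the dimethylamino group would temper the electrophilicity of C2 by donating into the ring. It reasoned that O4 would meet resistance in reaching C2. The forecaster judged that neutralising the charge should help the step. The forecaster argued that bonding to C2 would make the alcohol much more acidic. It reasoned that H4 should therefore sit close to O8 at the saddle point. The forecaster expected H4-O8 to be only slightly longer than a normal oxygen-hydrogen bond. The forecaster expected O4-C2 to stay clearly longer than in the product.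

We need one definition on the board: the Wiberg bond orders were taken from GFN2-xTB. On the reactant side we read C2-N3 measuring 1.46 Å at the reactant end of the path and O4-H4 measuring 1.00 Å at the path's start. On the product side we read O4-C2 measuring 1.36 Å at the path's product end and H4-O8 measuring 0.98 Å at the path's product end. Between these two pictures stands the saddle point, with O4-C2 at 1.87 Å and H4-O8 at 1.11 Å and C2-N3 at 1.55 Å and O4-H4 at 1.34 Å in the transition structure. On O4-C2: the forecast of 1.72 Å for O4-C2 lay 0.15 Å too short. The guess of 1.12 Å for H4-O8 lay 0.01 Å too long. We read the same picture by bond order, with O4-C2 with a bond order of 0.42 and C2-N3 with a bond order of 0.79 around C2. Around H4 the saddle point has O4-H4 with a bond order of 0.26 and H4-O8 with a bond order of 0.57.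

How high is the step? Both energies and geometries were taken from OrbMol v2, a neural network potential. The potential aims to copy ωB97M-V/def2-TZVPD. The electronic energies were corrected by a small network taught on similar steps at the potential's target DFT level. The measure is gas-phase electronic energy, from the reactant-side minimum; at the reactant end the molecules form one complex. The calculation puts the step at a barrier of 13.8 kcal/mol. The blind guess of 13.0 kcal/mol for the barrier ended up 0.8 kcal/mol too low. Where does the step finish? The energy of the whole step comes out as a reaction energy of -13.8 kcal/mol between the two end minima, with the products still together as one complex. Just one starting arrangement and conformer of the partners was followed. Electronic energies include no zero-point energy, and a hydrogen moves in this step. At the end of this path the pyridine has left the carbon; a shallow tetrahedral adduct on the way is not ruled out at the reference level.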